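Two bonds have to be broken and one made in `C[S@:3](=[O:5])[C@:8](C)(c1ccc(C(F)(F)F)cc1)[CH3:4]>>C[S:3][OH:5].C[C:8](c1ccc(C(F)(F)F)cc1)=[CH2:4]`: H4-C4 and C8-S3 are lost, and H4-O5 forms. The step drawn here, read from left to right, is a sulfoxide syn elimination. The reactant, `C[S@](=O)C(C)(C)c1ccc(C(F)(F)F)cc1`, is a single neutral molecule. Its sulfur atom S3 has three partners: a methyl group, O5 and C8, with the configuration at S3 specified in the drawing. C8 bears no hydrogen. Its four partners are S3, C4, a further methyl group and a benzene ring, and that ring carries a trifluoromethyl group para to C8. C4 is a methyl carbon, and H4 is one of its three hydrogens. The reacting atoms are joined in the reactant as an unbroken chain: H4 on C4, C4 on C8, C8 on S3 and S3 on O5. The two ends of that chain, H4 and O5, are the atoms of the new bond. H4 passes from C4 to O5, and S3 leaves C8 with O5 still attached. The product side holds two molecules. One is the sulfenic acid `C[S:3][OH:5]`, in which S3 has just two partners, a methyl group and O5, and H4 is the hydroxyl hydrogen on O5. The sulfur-oxygen link, drawn double in the reactant, is drawn single here. The other is the alkene `[CH2:4]=[C:8](C)c1ccc(C(F)(F)F)cc1`. C4 is its terminal methylene carbon, and C4-C8 rises to a double bond, with C8 bearing the methyl group and the substituted ring. Both levels are run on one set of geometries, from B3LYP-D3(BJ)/def2-SVP; a reaction energy is the difference between the separate, relaxed molecules of the two sides; electronic energies in the gas phase are used throughout. At M06-2X/def2-TZVP this step's reaction energy is 15.9 kcal/mol; at ωB97M-V/def2-TZVP it is 18.2 kcal/mol; the shift is +2.3 kcal/mol. Over 87 counted steps of this class, the median shift is +1.9 kcal/mol and eight of ten fall between +1.5 kcal/mol and +2.3 kcal/mol; this step, one of those counted, lies at the upper end of that span. For a further step in this class, the reaction energy at ωB97M-V/def2-TZVP is estimated as the one at M06-2X/def2-TZVP plus 1.9 kcal/mol; the margin is 0.4 kcal/mol, that span's farthest reach from its median; it is the shift's spread that the margin measures: how near either level comes to the true value is another matter. On this step: 15.9 kcal/mol plus 1.9 kcal/mol gives 17.8 kcal/mol; the calculation at ωB97M-V/def2-TZVP has 18.2 kcal/mol; the difference, 0.4 kcal/mol, is inside the margin.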